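`Fc1c(F)c(F)c([C@@H:3]([CH3:1])[O:6][CH:2]=[O:7])c(F)c1F`

Which bonds change when this fluorinated formate ester loses formic acid, and how high is the barrier of that step?

The bonds change in a ring of six reacting atoms at the saddle point, namely C1, C3, O6, C2, O7 and H1, and the step as drawn is `Fc1c(F)c(F)c([C@@H:3]([CH3:1])[O:6][CH:2]=[O:7])c(F)c1F>>Fc1c(F)c(F)c([CH:3]=[CH2:1])c(F)c1F.[O:6]=[CH:2][OH:7]`. As drawn, from left to right, this step is an ester pyrolysis (syn elimination of an acid from a carboxylic or carbonic ester).

The reactant `[CH3:1][C@@H:3]([O:6][CH:2]=[O:7])c1c(F)c(F)c(F)c(F)c1F` is a formate ester. Its benzene ring carries fluorine on five carbons and C3 on the sixth. C3 is a stereocentre and bears one hydrogen, the benzene ring, the methyl carbon C1 and the ester oxygen O6. C1 bears three hydrogens, one of them H1. O6 is joined by single bonds to C3 and C2. C2 carries one hydrogen and a double bond to the carbonyl oxygen O7. The drawn chain C1, C3, O6, C2, O7 has C1 at one end, holding H1, and O7 at the other, which receives it. The benzene ring and its five carbon-fluorine bonds stand outside the reacting atoms.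

Two bonds break: H1-C1 and C3-O6. One bond forms: H1-O7. C1-C3 rises to a double bond, O6-C2 rises to a double bond, and C2-O7 drops to a single bond.

The new carbon-carbon double bond makes `[CH2:1]=[CH:3]c1c(F)c(F)c(F)c(F)c1F` an alkene, in which C3 bears one hydrogen and the benzene ring, C1 bears two hydrogens, and the stereocentre is gone. The other product, `[O:6]=[CH:2][OH:7]`, is formic acid: O7 now bears the former H1, and O6 is its carbonyl oxygen.

Counted from the reactant at its lowest located minimum; in this class one molecule passes through the saddle point; all at B3LYP-D3(BJ)/def2-SVP, geometries and harmonic frequencies too, as an ideal gas at 298.15 K and 1 atm. A Gibbs free energy of activation adds to the electronic barrier the changes in zero-point energy, thermal enthalpy and, times minus the temperature, entropy. This reaction's barrier: 44.8 kcal/mol in electronic energy, 40.0 kcal/mol in free energy; the correction is -4.8 kcal/mol. One molecule keeps its translation and nearly all its rotation: the entropy term alone comes to -0.4 kcal/mol. 208 reactions of the class are counted: their median correction is -4.8 kcal/mol, and four of five run from -5.8 kcal/mol to -3.8 kcal/mol; here it lies inside that range. Taking 4.8 kcal/mol off the electronic barrier of each of these reactions gave the one in free energy to within 1.0 kcal/mol in at least four cases in five: the margin to keep. 44.8 kcal/mol less 4.8 kcal/mol leaves 40.0 kcal/mol; computed: 40.0 kcal/mol; the gap, 0.0 kcal/mol, lies inside the margin.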